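How much does the barrier of this step depend on the kind of calculation, and what do I allow for on the next step of its class?

Start with the drawing, `Cc1ccc([N:8]=[N+:4]=[N-:5])cc1.Br[C:6]#[CH:3]>>Cc1ccc(-[n:8]2[n:4][n:5][cH:3][c:6]2Br)cc1`. In the azide `Cc1ccc([N:8]=[N+:4]=[N-:5])cc1`, N8 carries a phenyl ring with a methyl group para to it, and the chain runs from N8 through N4 to N5, its free end. In the alkyne `[CH:3]#[C:6]Br`, C6 bears a bromine atom and C3 bears a hydrogen atom.

The step drawn here, read from left to right, is a 1,3-dipolar cycloaddition of an azide to an alkyne.

Two bonds form. N8-C6 joins the nitrogen that carries the ring to the carbon that bears bromine, and N5-C3 joins the free end of the azide to the carbon that bears hydrogen. The product `Cc1ccc(-[n:8]2[n:4][n:5][cH:3][c:6]2Br)cc1` has a new five-membered ring of three nitrogen atoms and two carbon atoms, with N8-N4, N4-N5 and C6-C3 now among its ring bonds. In that ring, N8 bears the methylphenyl group, C6 bears bromine and C3 bears hydrogen.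

Electronic energies in the gas phase, barriers from the complex of the two partners; both levels on geometries from B3LYP-D3(BJ)/def2-SVP.

-2.3 kcal/mol: by so much this step's barrier moves from M06-2X/def2-TZVP, 26.5 kcal/mol, to ωB97M-V/def2-TZVP, 24.2 kcal/mol.

Over 93 steps of the class, computed alike, that change has a median of -2.4 kcal/mol; its middle eight tenths run from -2.8 kcal/mol to -1.9 kcal/mol: this step lies inside that span.

The class's median added to the barrier at M06-2X/def2-TZVP estimates the barrier at ωB97M-V/def2-TZVP for a next step computed alike, 0.5 kcal/mol being the allowance: of the steps counted, eight of ten or more bear that out.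

Before anything is added, this step's two barriers stand 2.3 kcal/mol apart; with the median added the sum reads 24.1 kcal/mol and misses by 0.1 kcal/mol: within the allowance.

None of the 93 steps counted is this step.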